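Begin with what is drawn on the page: `n1c(NC(=O)c2ccc(cc2)-[c:2]2[n:1][n:10][c:3](C)[n:8][n:9]2)nc2ccccc2c1C1CCN(CC1)C(=O)C.C1[C@H]2CC[C@@H]1[CH:11]=[CH:5]2>>C1C(c2c3ccccc3nc(NC(c3ccc([C@@:2]45[N:9]=[N:8][C@:3]([C@H:11]6[C@@H:5]4[C@@H]4CC[C@H]6C4)(C)[N:10]=[N:1]5)cc3)=O)n2)CCN(C1)C(=O)C`. The substrate carries a six-membered ring of four nitrogens and two carbons. Around that ring the atoms run C2, N1, N10, C3, N8, N9. C2 is bonded to a benzene ring that leads out to the long amide side chain, and C3 carries a methyl group. The norbornene brings one carbon-carbon double bond, C5-C11. In the product C2 is bonded to C5 and C3 is bonded to C11, so a new ring closes across the nitrogen ring. C2-C5 forms, and C3-C11 forms. C5-C11 becomes a single bond. C2-N1, C2-N9, N10-C3 and C3-N8 drop to single bonds, while N1-N10 and N8-N9 each rise to a double bond.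

This is a cycloaddition of an alkene to a tetrazine, as far as the bicycle that still holds nitrogen.

The forecaster saw the structures, the bonds that change, the method and the questions, but no number. The forecaster reasoned that the four ring nitrogens should give the ring a very low-lying acceptor orbital. It thought the tight bicycle of the norbornene should raise the reactivity of its alkene. Against that, the forecaster judged the norbornene less reactive than the tightest alkenes. The methyl group was thought to donate slightly into the ring. The forecaster argued that the aryl group should lose some conjugation as C2 pyramidalized. It assumed that the wide flat surface of the substrate should hold the norbornene by dispersion, and that this binding should be partly given up at the saddle point. The forecaster concluded that these points should fix the barrier at one firm figure.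

For the geometry, the forecaster reasoned that a step releasing so much energy should have an early transition state. The forecaster reasoned that the aryl group should make C2 the more electrophilic carbon. It thought the methyl group should make C3 less electrophilic. It expected a shorter C2-C5 and a longer C3-C11 in the transition structure.

The origin of both energies and geometries is OrbMol v2 (a neural network potential). The potential mimics ωB97M-V with def2-TZVPD. Geometries and energies both include a correction from a small network trained on similar steps at the potential's target DFT level. The scale is gas-phase electronic energy, from the two partners' complex.

The computation shows a barrier of 16.1 kcal/mol. The blind guess of 15.0 kcal/mol for the barrier lies 1.1 kcal/mol under the calculated value. The barrier counts from a single conformer and arrangement of the partners, and a lower one may exist.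

The overall step carries a reaction energy of -21.2 kcal/mol between the two end minima. In the product the new bonds appear as a C2-C5 distance of 1.56 Å at the path's end and a C3-C11 distance of 1.55 Å at the end of the path.

Now the saddle point itself, and how far each bond has changed there. Wiberg bond orders and charges are from GFN2-xTB. The two new links carry a bond order of 0.27 for C2-C5 at the saddle point and a bond order of 0.30 for C3-C11. The alkene of the norbornene shows a bond order of 1.52 for C5-C11. Around C2 the nitrogen ring has a bond order of 1.26 for C2-N1 and a bond order of 1.21 for C2-N9. Around C3 it has a bond order of 1.25 for N10-C3 and a bond order of 1.22 for C3-N8. The two nitrogen pairs show a bond order of 1.51 for N1-N10 and a bond order of 1.56 for N8-N9.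

That leaves the distances between the reacting carbons. On the aryl side the optimised structure has C2-C5 of length 2.19 Å in the transition structure. The forecast of 2.22 Å for C2-C5 is 0.03 Å longer than the calculated value. On the methyl side it has C3-C11 at 2.15 Å in the transition state. The forecast of 2.29 Å for C3-C11 is 0.14 Å longer than the calculated value.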